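`CC[N:3]=[N+:1]=[N-:6].Clc1cccc([C:5]#[CH:9])c1`

On the board we have an ethyl group sitting on N3 of the azide, with N1 next to it and N6 bare at the end of the chain. On the alkyne, C5 carries a benzene ring with a chlorine meta to the triple bond, and C9 carries a single hydrogen. Written out with labels, the step is `CC[N:3]=[N+:1]=[N-:6].Clc1cccc([C:5]#[CH:9])c1>>CC[n:3]1[n:1][n:6][c:5](-c2cccc(Cl)c2)[cH:9]1`. The step drawn here, read from left to right, is a 1,3-dipolar cycloaddition of an azide to an alkyne. Two new bonds form in it, N3-C9 and N6-C5. The product has a five-membered ring. In that ring the aryl-bearing C5 is bonded to N6, and C9 with its hydrogen is bonded to N3. The ethyl and aryl groups stand on ring atoms with C9 between them.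

What should such a step cost? The forecaster reasoned that both partners would have to distort before bonding became significant. It expected the azide to bend and the alkyne to lose its linearity. The forecaster thought that this pairing of the ends would be a slightly worse electronic match. It judged that the meta chlorine would help only slightly. For the whole step the forecaster reasoned that two pi bonds would be traded for two sigma bonds. It expected that trade and the new ring to make the step strongly exothermic.

To put figures on the board we need a convention: the level is ωB97M-V/def2-TZVP//B3LYP-D3(BJ)/def2-SVP in the gas phase, the energies are given in electronic energy and a barrier is counted from the separated molecules, unless something else is named. For this saddle point we get a barrier of 19.7 kcal/mol at ωB97M-V/def2-TZVP//B3LYP-D3(BJ)/def2-SVP in the gas phase, in electronic energy, above the separated molecules. The blind forecast of 26.5 kcal/mol for the barrier in electronic energy above the separated molecules at ωB97M-V/def2-TZVP//B3LYP-D3(BJ)/def2-SVP in the gas phase proved 6.8 kcal/mol too high.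

Now we move the zero to the minimum at the reactant end of the path, where the two partners sit as a complex. There we read a barrier of 23.6 kcal/mol at ωB97M-V/def2-TZVP//B3LYP-D3(BJ)/def2-SVP in the gas phase, in electronic energy, above the complex of the two partners. Next we ask how far apart the two zeros lie. Counted from the complex of the two partners the barrier in electronic energy at B3LYP-D3(BJ)/def2-SVP in the gas phase is 5.5 kcal/mol higher than counted from the separated molecules. One caution: in a basis of this size each partner borrows the other's basis functions once the two are close, which lowers the complex and the transition state by a few kcal/mol against the separated molecules (basis-set superposition).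

Now we leave the structures untouched and change only the method that prices them. Keeping the structures of the saddle point and of the minima on both sides as B3LYP-D3(BJ)/def2-SVP gave them, the barrier in electronic energy above the separated molecules in the gas phase is 14.4 kcal/mol at B3LYP-D3(BJ)/def2-SVP, 17.8 kcal/mol at M06-2X/6-31G(d), 22.1 kcal/mol at M06-2X/def2-TZVP, 18.1 kcal/mol at ωB97X-D/def2-SVP and 19.7 kcal/mol at ωB97M-V/def2-TZVP. Each method can be set beside the one that gave the geometries, and we take the shifts one by one. Set against B3LYP-D3(BJ)/def2-SVP, M06-2X/6-31G(d)//B3LYP-D3(BJ)/def2-SVP raises the barrier, counted from the separated molecules, by 3.4 kcal/mol; both barriers are in electronic energy in the gas phase. Moving to the next method, set against B3LYP-D3(BJ)/def2-SVP, M06-2X/def2-TZVP//B3LYP-D3(BJ)/def2-SVP raises the barrier, counted from the separated molecules, by 7.7 kcal/mol; both barriers are in electronic energy in the gas phase. And for the third, set against B3LYP-D3(BJ)/def2-SVP, ωB97X-D/def2-SVP//B3LYP-D3(BJ)/def2-SVP raises the barrier, counted from the separated molecules, by 3.7 kcal/mol; both barriers are in electronic energy in the gas phase.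

One more thing can change on the board, the surroundings. We start with one continuum: the barrier, counted from the separated molecules, rises by 1.5 kcal/mol on the way from the gas phase into a conductor-like polarizable continuum model of acetonitrile, at B3LYP-D3(BJ)/def2-SVP, in electronic energy. A second model of the same solvent comes next: the barrier, counted from the separated molecules, moves by 0.3 kcal/mol on the way from the gas phase into the SMD (solvation model based on density) continuum model of acetonitrile, at B3LYP-D3(BJ)/def2-SVP, in electronic energy: the two values count as about the same. Then we change the solvent, and the barrier, counted from the separated molecules, moves by 0.9 kcal/mol on the way from the gas phase into a conductor-like polarizable continuum model of toluene, at B3LYP-D3(BJ)/def2-SVP, in electronic energy: the two values count as about the same. The last model closes the set: the barrier, counted from the separated molecules, moves by 0.4 kcal/mol on the way from the gas phase into the SMD (solvation model based on density) continuum model of toluene, at B3LYP-D3(BJ)/def2-SVP, in electronic energy: the two values count as about the same.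

Now we go on to where the step leads. The path ends with a reaction energy of -72.7 kcal/mol at ωB97M-V/def2-TZVP//B3LYP-D3(BJ)/def2-SVP in the gas phase, in electronic energy, between the minima at the two ends of the path. Beside it stands a reaction energy of -71.1 kcal/mol at B3LYP-D3(BJ)/def2-SVP in the gas phase, in electronic energy, between the minima at the two ends of the path. Then comes a reaction energy of -76.6 kcal/mol at ωB97M-V/def2-TZVP//B3LYP-D3(BJ)/def2-SVP in the gas phase, in electronic energy, between the separate, relaxed molecules of the two sides. Now the overall balance: the blind forecast of -62.0 kcal/mol for the reaction energy in electronic energy between the separate, relaxed molecules of the two sides at ωB97M-V/def2-TZVP//B3LYP-D3(BJ)/def2-SVP in the gas phase proved 14.6 kcal/mol too high.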